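Look at what is drawn. Here is the reaction for the 3-chlorophenyl member: `CC(C)/[CH:8]=[S+:3]/[O-:4].Clc1cccc([CH:9]=[CH2:7])c1>>CC(C)[C@H:8]1[S:3][O:4][C@H:9](c2cccc(Cl)c2)[CH2:7]1`. One partner is `CC(C)/[CH:8]=[S+:3]/[O-:4]`, and it stays the same throughout. In it, C8 carries an isopropyl group and is double-bonded to S3, S3 bears a formal positive charge, and O4 bears a formal negative charge. The other partner is `[CH2:7]=[CH:9]c1cccc(Cl)c1`, with a methylene end at C7 and the 3-chlorophenyl group on C9. Now swap that one group. The partner `C=CC(=O)N(C)C` has a dimethylcarbamoyl group on the corresponding carbon, and nothing else differs between the two reactions.

What has to happen to these atoms? Two bonds form, C8-C7 and O4-C9. C8-S3 drops to a single bond, and so does C7-C9. The drawn product has a ring of five atoms: C8, S3, O4, C9 and C7. And where is the group you changed? It sits directly on C9, an atom that gains a bond.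

That leaves you with some open questions. What does the swap do to the barrier? Does it touch the two new bonds alike? Does it alter how evenly they form? Does it alter where the step ends?

Take the barrier to begin with, and fix the terms for it: unless something else is named, an energy here is an electronic energy at ωB97M-V/def2-TZVP on geometries from B3LYP-D3(BJ)/def2-SVP in the gas phase, and a barrier is counted from the separated molecules. So what comes out for this pair? From the dimethylcarbamoyl member to the 3-chlorophenyl member the barrier in electronic energy above the separated molecules at ωB97M-V/def2-TZVP//B3LYP-D3(BJ)/def2-SVP in the gas phase goes up by 4.1 kcal/mol, from 13.4 kcal/mol to 17.5 kcal/mol.

Now turn to the transition states, where in each member the reacting atoms form a ring of five atoms. You need one definition here: by bond order is meant the Wiberg bond order in the IAO basis, at B3LYP-D3(BJ)/def2-SVP. The group stands on C9. The bond to ask about next is therefore the one at that carbon, O4-C9, set against its partner C8-C7.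

How do these two compare in the 3-chlorophenyl member? At the transition state of the 3-chlorophenyl member, C8-C7 is further along than O4-C9. And with the dimethylcarbamoyl group in place? At the transition state of the dimethylcarbamoyl member, C8-C7 is further along than O4-C9.

How far have the bonds come in each member? The two members are about the same in the mean share of their change in bond order that the two forming bonds have made, the share of its change in bond order that C8-C7 has made and the share of its change in bond order that O4-C9 has made, all at the transition state. Where on the path does that put the saddle point? The transition state is early in both members.

How evenly do the two new bonds form? Here the calculation sets the members apart: the synchronicity at the transition state of the 3-chlorophenyl member, 0.68, is smaller than that at the transition state of the dimethylcarbamoyl member, 0.74.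

Once the ring is closed, where does each reaction end? In the calculation, the reaction energy in electronic energy between the separate, relaxed molecules of the two sides at ωB97M-V/def2-TZVP//B3LYP-D3(BJ)/def2-SVP in the gas phase for the dimethylcarbamoyl member, -38.2 kcal/mol, is lower than that for the 3-chlorophenyl member, -35.6 kcal/mol.

You can now take one more view of the two barriers, from the calculation that supplied the geometries: the barrier in electronic energy above the separated molecules at B3LYP-D3(BJ)/def2-SVP in the gas phase for the 3-chlorophenyl member, 5.9 kcal/mol, is higher than that for the dimethylcarbamoyl member, 1.2 kcal/mol. Each member's transition state is the exo one; the endo paths are not compared here.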